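On seeing the structures, the forecaster thought of a two-plus-two cycloaddition of a ketene across a ring alkene. The drawn molecules set the frame. The first reactant is `CC[CH:2]=[C:1]=O`, a cumulated chain in which C1 is doubly bonded both to the oxygen atom and to C2, and C2 bears the ethyl group and one hydrogen atom. The second reactant is `[CH:9]1=[CH:3]CC1`, a four-membered carbocycle whose double bond joins C3 and C9. In the product `CC[C@@H:2]1[C:1](=O)[C@H:3]2CC[C@@H:9]12` a new four-membered ring holds the carbonyl carbon and is fused to the old ring along C3-C9. Two bonds form: C2-C9 closes, and C1-C3 closes as well. The double bond C2-C1 drops to a single bond, and the double bond C3-C9 drops to a single bond.

The forecaster reasoned that such an addition would not run as a symmetric closure of both new bonds. It reasoned that C1, the carbon that carries the carbonyl oxygen, should be the most electron-poor site of the cumulene and should therefore reach the alkene before C2 does. The bond from C1 to C3 was thus expected to be a good way toward a full bond at the saddle point, while the bond from C2 to C9 was expected to remain long. For the height of the barrier the forecaster argued from two sides. It thought that the small ring alkene should be a better partner than an ordinary alkene, which would bring the barrier down. It also thought that bringing two molecules together would carry a cost in entropy, so that the free energy barrier should stay up. On the look of the transition state, the forecaster judged that one bond largely made and one bond hardly started would average out, so that the saddle point should be called central.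

The calculated geometry comes next, and for naming the molecules, partner A is `CC[CH:2]=[C:1]=O`, which bears C1 and C2, and partner B is `[CH:9]1=[CH:3]CC1`, which bears C3 and C9. The bond at the carbonyl carbon is taken up at once: the optimised saddle point has a C1-C3 distance of 1.74 Å at the transition state, against a C1-C3 distance of 1.52 Å at the product end of the path. The blind forecast of 1.95 Å for C1-C3 at the transition state came out 0.21 Å too long. The other new bond joins the ethyl-bearing carbon to the ring, and the same structure shows a C2-C9 distance of 2.68 Å, to be set beside a C2-C9 distance of 1.56 Å at the product end of the path. On this second distance, the blind forecast of 2.50 Å for C2-C9 at the transition state came out 0.18 Å too short.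

Lengths alone do not tell how much bonding there is, and a measure is needed: by bond order is meant the Wiberg bond order in the IAO basis, by charge the IAO charge, at B3LYP-D3(BJ)/def2-SVP. By that measure the bond order of C1-C3 at the transition state, 0.61, is larger than that of C2-C9, 0.26. The two former double bonds can be read in the same way, and the analysis finds C2-C1 with a bond order of 1.41 at the transition state and C3-C9 with a bond order of 1.27. Electron density has also moved between the molecules: partner A has taken up 0.22 e of charge at the transition state. Counted as progress, C1-C3 stands at 63% of its change in bond order at the transition state, whereas C2-C9 stands at 27% of its change in bond order. Over the pair, on average the two forming bonds stand at 45% of their change in bond order. As to where the saddle point lies along the way, the blind forecast that the transition state would be central holds: the saddle point is central.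

What remains is the energy, and a convention has to be fixed for it: the level is ωB97X-D/def2-TZVP//B3LYP-D3(BJ)/def2-SVP in the gas phase and the energies are given in free energy (harmonic, 1 M), unless something else is named; a barrier is counted from the separated molecules. The cost of reaching the saddle point can be split between the molecules. Bending the cumulene takes 29.9 kcal/mol of electronic energy to distort partner A into its transition-state shape at B3LYP-D3(BJ)/def2-SVP in the gas phase. The ring alkene needs 10.9 kcal/mol of electronic energy to distort partner B into its transition-state shape at B3LYP-D3(BJ)/def2-SVP in the gas phase. Against these two costs stands an electronic interaction energy of -20.9 kcal/mol between the two distorted partners at the transition state at B3LYP-D3(BJ)/def2-SVP in the gas phase. For the whole step the calculation gives a -17.3 kcal/mol reaction energy in free energy (harmonic, 1 M) between the separate, relaxed molecules of the two sides at ωB97X-D/def2-TZVP//B3LYP-D3(BJ)/def2-SVP in the gas phase. The climb itself comes out as a barrier of 36.7 kcal/mol in free energy (harmonic, 1 M) above the separated molecules at ωB97X-D/def2-TZVP//B3LYP-D3(BJ)/def2-SVP in the gas phase. The blind forecast of 32.0 kcal/mol for the barrier in free energy (harmonic, 1 M) above the separated molecules at ωB97X-D/def2-TZVP//B3LYP-D3(BJ)/def2-SVP in the gas phase came out 4.7 kcal/mol too low.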